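`Br[C:1]([CH:3]=[CH2:5])=[CH2:9].O=C1C=C(Cl)C(=O)[CH:2]=[CH:8]1`

I start with the ring of six reacting atoms at the saddle point: C5, C3, C1, C9, C8, C2. I walk round it once. C5 and C9 are the two methylene ends of the diene `[CH2:5]=[CH:3][C:1](=[CH2:9])Br`. C1 carries the bromine. C3 sits between C1 and C5. C2 and C8 are the unsubstituted carbons on one side of the quinone `O=C1[CH:8]=[CH:2]C(=O)C(Cl)=C1`. The chlorine stands on the other carbon-carbon double bond of that ring, and that one is left alone.

Now the bonds. C5-C2 forms. C9-C8 forms. C5-C3 drops to a single bond. C1-C9 drops to a single bond. C2-C8 drops to a single bond. C3-C1 rises to a double bond. The whole step in labels is `Br[C:1]([CH:3]=[CH2:5])=[CH2:9].O=C1C=C(Cl)C(=O)[CH:2]=[CH:8]1>>O=C1C=C(Cl)C(=O)[C@H:2]2[CH2:5][CH:3]=[C:1](Br)[CH2:9][C@@H:8]12`. The product `O=C1C(Cl)=CC(=O)[C@@H:8]2[CH2:9][C:1](Br)=[CH:3][CH2:5][C@H:2]12` has a new six-membered carbon ring joined to the old one along C2-C8. The approach is endo.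

I fix the frame. The saddle point and the minima on both sides were optimised at B3LYP-D3(BJ)/def2-SVP, in the gas phase. Every other level is a single point on those structures.

What is open? How high is the barrier? And how does the number differ when I keep the structures and exchange the level?

The convention comes before any energy: barriers are counted from the separated molecules; unless something else is named they are given in electronic energy, in the gas phase, at B3LYP-D3(BJ)/def2-SVP.

I take the shifts one at a time, starting with the same basis set. Set against B3LYP-D3(BJ)/def2-SVP, B3LYP/def2-SVP//B3LYP-D3(BJ)/def2-SVP raises the barrier, counted from the separated molecules, by 14.0 kcal/mol, both in electronic energy in the gas phase.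

Next I keep the dispersion term and exchange the basis set. Set against B3LYP-D3(BJ)/def2-SVP, B3LYP-D3(BJ)/6-31G(d)//B3LYP-D3(BJ)/def2-SVP moves the barrier, counted from the separated molecules, by 0.2 kcal/mol, which counts as about the same, both in electronic energy in the gas phase.

Then the triple-zeta basis. Set against B3LYP-D3(BJ)/def2-SVP, B3LYP-D3(BJ)/def2-TZVP//B3LYP-D3(BJ)/def2-SVP raises the barrier, counted from the separated molecules, by 4.0 kcal/mol, both in electronic energy in the gas phase.

Now another functional with that basis. Set against B3LYP-D3(BJ)/def2-SVP, PBE0-D3(BJ)/def2-TZVP//B3LYP-D3(BJ)/def2-SVP raises the barrier, counted from the separated molecules, by 1.4 kcal/mol, both in electronic energy in the gas phase.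

One level remains. Set against B3LYP-D3(BJ)/def2-SVP, ωB97X-D/def2-SVP//B3LYP-D3(BJ)/def2-SVP raises the barrier, counted from the separated molecules, by 4.6 kcal/mol, both in electronic energy in the gas phase.

That is every shift. Now the barriers themselves, in the same order of levels. The geometry's own level yields a barrier in electronic energy above the separated molecules at B3LYP-D3(BJ)/def2-SVP in the gas phase that comes to 5.8 kcal/mol. The first single point returns a barrier in electronic energy above the separated molecules at B3LYP/def2-SVP//B3LYP-D3(BJ)/def2-SVP in the gas phase that comes to 19.7 kcal/mol. With the second basis set I get a barrier in electronic energy above the separated molecules at B3LYP-D3(BJ)/6-31G(d)//B3LYP-D3(BJ)/def2-SVP in the gas phase that comes to 5.6 kcal/mol. The triple-zeta single point has a barrier in electronic energy above the separated molecules at B3LYP-D3(BJ)/def2-TZVP//B3LYP-D3(BJ)/def2-SVP in the gas phase that comes to 9.8 kcal/mol. The next level brings a barrier in electronic energy above the separated molecules at PBE0-D3(BJ)/def2-TZVP//B3LYP-D3(BJ)/def2-SVP in the gas phase that comes to 7.1 kcal/mol. The remaining level comes out with a barrier in electronic energy above the separated molecules at ωB97X-D/def2-SVP//B3LYP-D3(BJ)/def2-SVP in the gas phase that comes to 10.4 kcal/mol.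

The reaction energies get their own pass, same order. For the geometry's own level the computed value is a reaction energy of -44.7 kcal/mol in electronic energy between the separate, relaxed molecules of the two sides at B3LYP-D3(BJ)/def2-SVP in the gas phase. Then comes a reaction energy of -35.5 kcal/mol in electronic energy between the separate, relaxed molecules of the two sides at B3LYP/def2-SVP//B3LYP-D3(BJ)/def2-SVP in the gas phase. After it I note a reaction energy of -44.0 kcal/mol in electronic energy between the separate, relaxed molecules of the two sides at B3LYP-D3(BJ)/6-31G(d)//B3LYP-D3(BJ)/def2-SVP in the gas phase. The triple-zeta single point shows a reaction energy of -36.6 kcal/mol in electronic energy between the separate, relaxed molecules of the two sides at B3LYP-D3(BJ)/def2-TZVP//B3LYP-D3(BJ)/def2-SVP in the gas phase. The next entry is a reaction energy of -48.5 kcal/mol in electronic energy between the separate, relaxed molecules of the two sides at PBE0-D3(BJ)/def2-TZVP//B3LYP-D3(BJ)/def2-SVP in the gas phase. I close with a reaction energy of -53.7 kcal/mol in electronic energy between the separate, relaxed molecules of the two sides at ωB97X-D/def2-SVP//B3LYP-D3(BJ)/def2-SVP in the gas phase.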